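`[BH3-:1][NH3+:4].COC(=O)CC(C)(C)[CH:8]=[O:9]`

Which bonds to H1 and H4 have to be made and broken in `[BH3-:1][NH3+:4].COC(=O)CC(C)(C)[CH:8]=[O:9]>>[BH2:1][NH2:4].COC(=O)CC(C)(C)[CH2:8][OH:9]`?

As drawn, from left to right, this step is a transfer of two hydrogens from an amine borane to a carbonyl group.

Two bonds form, H4-O9 and H1-C8, and two break, H4-N4 and B1-H1. H1 passes from B1 to C8, and H4 passes from N4 to O9. C8-O9 drops to a single bond.

The left side holds two molecules. The amine borane `[BH3-:1][NH3+:4]` has B1 bonded to N4, with three hydrogens on each atom, H1 among those on B1 and H4 among those on N4. B1 carries the formal negative charge and N4 the formal positive one. The aldehyde `COC(=O)CC(C)(C)[CH:8]=[O:9]` has C8 bearing one hydrogen, a double bond to O9, and a carbon with two methyl groups. That carbon is joined through a methylene group to a methyl ester.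

The right side also holds two molecules. In `[BH2:1][NH2:4]`, B1 is bonded to N4, each with two hydrogens, and neither atom has a formal charge. In the alcohol `COC(=O)CC(C)(C)[CH2:8][OH:9]`, C8 bears two hydrogens, the former H1 being one of them, and O9 bears the former H4.

By reaction energy is meant the difference between the separate, relaxed molecules of the two sides; only the level of the energy changes: the geometries are those of B3LYP-D3(BJ)/def2-SVP; the comparison is of electronic energies in the gas phase. At M06-2X/def2-TZVP this step's reaction energy is -27.6 kcal/mol; at ωB97M-V/def2-TZVP it is -25.4 kcal/mol, a shift of +2.2 kcal/mol. Over 296 counted steps of this class, the shift has a median of +2.3 kcal/mol, eight of ten from +2.0 kcal/mol to +2.7 kcal/mol; this step is among those counted and lies inside that span. On a further step of the class, the reaction energy at ωB97M-V/def2-TZVP is estimated as the one at M06-2X/def2-TZVP plus 2.3 kcal/mol, give or take 0.4 kcal/mol, that span's farthest reach from its median; what the margin covers is the shift's spread among the counted steps, not the error of either level. Applied to this step, the rule turns -27.6 kcal/mol into -25.3 kcal/mol (plus 2.3 kcal/mol); the value computed at ωB97M-V/def2-TZVP is -25.4 kcal/mol; the difference, 0.1 kcal/mol, is inside the margin.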